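`CN(C)C(=O)[C@@H]1C[C@:8]2(C)[N:5]=[CH:6][C@H:9]1[N:7]=[N:4]2`

Let me read the drawing. C8 carries a methyl group and a ring methylene. It is also bonded to N5, and N5 is doubly bonded to C6. C9 carries one hydrogen and is bonded to C6. Its other ring neighbour is the carbon that holds the dimethylamide group. N4 and N7 are doubly bonded to each other and bridge C8 and C9.

I write the step out: `CN(C)C(=O)[C@@H]1C[C@:8]2(C)[N:5]=[CH:6][C@H:9]1[N:7]=[N:4]2>>CN(C)C(=O)[C@@H]1C[C:8](C)=[N:5][CH:6]=[CH:9]1.[N:7]#[N:4]`.

The step drawn here, read from left to right, is a retro-Diels-Alder loss of dinitrogen from the bicyclic adduct of an azine and an alkene.

Two bonds break, C8-N4 and N7-C9. C8-N5 rises to a double bond. C9-C6 rises to a double bond. C6-N5 drops to a single bond. N4 and N7 leave as dinitrogen.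

Now the expectations from the structures. The forecaster reasoned that C8 could carry positive character because the lone pair of N5 would delocalize it. The forecaster thought that C9 would stabilize such character poorly. It expected C8-N4 to stretch ahead of N7-C9, with the second bond giving way once dinitrogen was nearly formed. The forecaster expected one stage, with one transition state and no intermediate. The forecaster reasoned that dinitrogen and the new conjugation would make the step strongly exothermic. A step like that should have an early transition state. The forecaster judged that the nitrogen-stabilized C8 and the bridged bicycle should lower the barrier.

I go to the path. First the conventions: unless something else is named, an energy here is an electronic energy at B3LYP-D3(BJ)/def2-SVP in the gas phase, and a barrier is counted from the minimum at the reactant end of the path. One more: by bond order is meant the Wiberg bond order in the IAO basis.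

I look at C8-N4 and N7-C9 now. At 1% of the stretch of the path in which the bonds change the electronic energy at B3LYP-D3(BJ)/def2-SVP in the gas phase is 1.3 kcal/mol above the minimum at the reactant end of the path, with C8-N4 at 1.57 Å (bond order 0.86), N7-C9 at 1.57 Å (0.88).

Where does the transition state lie? The transition state comes at 26% of the stretch of the path in which the bonds change.

How high is it? The calculation gives a barrier of 10.3 kcal/mol in electronic energy above the minimum at the reactant end of the path at ωB97M-V/def2-TZVP//B3LYP-D3(BJ)/def2-SVP in the gas phase. Beside that stands a barrier of 6.8 kcal/mol in electronic energy above the minimum at the reactant end of the path at B3LYP-D3(BJ)/def2-SVP in the gas phase. The blind forecast of 24.0 kcal/mol for the barrier in electronic energy above the minimum at the reactant end of the path at B3LYP-D3(BJ)/def2-SVP in the gas phase lies 17.2 kcal/mol over the calculated value.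

I take the position of the saddle point next. The blind forecast that the transition state would be early holds: judged by how far the bond changes have come at the transition state, 38% on average (under 40% early, over 60% late), the transition state is early; the per cent of the stretch says where it lies on the way, which is another measure.

Do the two breaking bonds change together or one after the other? The blind forecast that C8-N4 would change before N7-C9 along the path does not hold: along the path N7-C9 and C8-N4 change together.

I check each bond by its midpoint, starting with the bond at C8. C8-N4 reaches half of its change at 34% of the stretch of the path in which the bonds change. The bond at C9 comes next. N7-C9 reaches half of its change at 34% of that stretch.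

As for the shape of the path, the blind forecast that the path would run in one stage holds: along the path the bonds change in one stage.

I turn to C8-N4 and N7-C9 once more. At 76% of the stretch of the path in which the bonds change the electronic energy at B3LYP-D3(BJ)/def2-SVP in the gas phase is 14.3 kcal/mol below the minimum at the reactant end of the path, with C8-N4 at 2.29 Å (bond order 0.10), N7-C9 at 2.32 Å (0.11). At 76% of that stretch the path is not yet at its end: the energy there lies 20.8 kcal/mol above the minimum at the product end of the path. The whole path has a reaction energy in electronic energy between the minima at the two ends of the path at B3LYP-D3(BJ)/def2-SVP in the gas phase that comes to -35.1 kcal/mol.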